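What is the barrier of the step `[CH3:6][OH:7].COC(=O)OC[CH:9]=[O:8]>>[CH2:6]=[O:7].COC(=O)OC[CH2:9][OH:8]`, and how far does its number depend on the level of theory and the medium?

On the left, C6 is the methyl carbon of an alcohol: it carries H6 and the hydroxyl oxygen O7, and O7 carries H7. C9 is an aldehyde carbon, doubly bonded to O8, and the methylene carbon next to it carries the oxygen of a methyl carbonate group. H6 has to pass from C6 to C9, and H7 from O7 to O8. So H6-C6 and O7-H7 break, while H6-C9 and H7-O8 form. C6-O7 rises to a double bond, and C9-O8 drops to a single bond. As drawn, from left to right, this step is an uncatalysed transfer of two hydrogens from an alcohol to a carbonyl group.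

From the structures one would expect the exchange to cost energy, since formaldehyde should be the poorer carbonyl and the carbon substituent on C9 should stabilise the aldehyde. The forecaster reasoned that the carbonate-bearing carbon next to C9 would trim that cost without reversing it. The forecaster reasoned that two bonds to hydrogen would have to break at the same time. It judged the movement of H6 to be the costly part. An uphill step with no acid, base or metal to help should only add to that cost.

Numbers need a convention: unless something else is named, an energy here is an electronic energy at ωB97M-V/def2-TZVP on geometries from B3LYP-D3(BJ)/def2-SVP in the gas phase, and a barrier is counted from the separated molecules. For this saddle point the calculation finds a 29.1 kcal/mol barrier in electronic energy above the separated molecules at ωB97M-V/def2-TZVP//B3LYP-D3(BJ)/def2-SVP in the gas phase. The blind forecast of 39.0 kcal/mol for the barrier in electronic energy above the separated molecules at ωB97M-V/def2-TZVP//B3LYP-D3(BJ)/def2-SVP in the gas phase was 9.9 kcal/mol too high.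

Set side by side, the barrier in electronic energy above the separated molecules in the gas phase, always with the saddle point and the minima on both sides as optimised at B3LYP-D3(BJ)/def2-SVP, comes to 19.8 kcal/mol at B3LYP-D3(BJ)/def2-SVP, 17.8 kcal/mol at PBE0-D3(BJ)/def2-SVP, 21.7 kcal/mol at PBE0-D3(BJ)/def2-TZVP, 28.1 kcal/mol at ωB97X-D/6-311+G(d,p) and 29.1 kcal/mol at ωB97M-V/def2-TZVP. Counted against the geometry's own level, in electronic energy in the gas phase, the change from B3LYP-D3(BJ)/def2-SVP to PBE0-D3(BJ)/def2-SVP//B3LYP-D3(BJ)/def2-SVP lowers the barrier, counted from the separated molecules, by 2.0 kcal/mol. Next, in electronic energy in the gas phase, the change from B3LYP-D3(BJ)/def2-SVP to PBE0-D3(BJ)/def2-TZVP//B3LYP-D3(BJ)/def2-SVP raises the barrier, counted from the separated molecules, by 1.9 kcal/mol. The remaining comparison is this: in electronic energy in the gas phase, the change from B3LYP-D3(BJ)/def2-SVP to ωB97X-D/6-311+G(d,p)//B3LYP-D3(BJ)/def2-SVP raises the barrier, counted from the separated molecules, by 8.3 kcal/mol.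

A change of medium comes last. Going from the gas phase to a conductor-like polarizable continuum model of acetonitrile at B3LYP-D3(BJ)/def2-SVP, in electronic energy, raises the barrier, counted from the separated molecules, by 4.0 kcal/mol. In the same solvent, going from the gas phase to the SMD (solvation model based on density) continuum model of acetonitrile at B3LYP-D3(BJ)/def2-SVP, in electronic energy, raises the barrier, counted from the separated molecules, by 3.3 kcal/mol. Turning to the other solvent, going from the gas phase to a conductor-like polarizable continuum model of toluene at B3LYP-D3(BJ)/def2-SVP, in electronic energy, raises the barrier, counted from the separated molecules, by 2.2 kcal/mol. With the second model there, going from the gas phase to the SMD (solvation model based on density) continuum model of toluene at B3LYP-D3(BJ)/def2-SVP, in electronic energy, raises the barrier, counted from the separated molecules, by 1.7 kcal/mol.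

The step ends with a reaction energy in electronic energy between the minima at the two ends of the path at ωB97M-V/def2-TZVP//B3LYP-D3(BJ)/def2-SVP in the gas phase that comes to 2.1 kcal/mol. The same path has a reaction energy in electronic energy between the minima at the two ends of the path at B3LYP-D3(BJ)/def2-SVP in the gas phase that comes to 2.9 kcal/mol. The two sides also show a reaction energy in electronic energy between the separate, relaxed molecules of the two sides at ωB97M-V/def2-TZVP//B3LYP-D3(BJ)/def2-SVP in the gas phase that comes to 1.1 kcal/mol. The blind forecast of 5.0 kcal/mol for the reaction energy in electronic energy between the separate, relaxed molecules of the two sides at ωB97M-V/def2-TZVP//B3LYP-D3(BJ)/def2-SVP in the gas phase was 3.9 kcal/mol too high.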